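Methyl groups are the only carbon substituents at the reacting carbons of `C/[CH:1]=[S+:8]/[O-:5].C[C:6]#[C:4]C>>C[C@@H:1]1[S:8][O:5][C:4](C)=[C:6]1C`. The step drawn here, read from left to right, is a 1,3-dipolar cycloaddition of a sulfine (a thiocarbonyl oxide) to an alkyne.

In the sulfine `C/[CH:1]=[S+:8]/[O-:5]`, C1 bears one methyl group and one hydrogen and is doubly bonded to S8. S8 carries a formal positive charge and is singly bonded to O5, which carries a formal negative charge. The chain C1, S8, O5 therefore has three atoms, with sulfur in the middle, and its two ends are the atoms that take up new bonds. In the alkyne `C[C:6]#[C:4]C`, C6 and C4 share a triple bond. Each of these two carbons bears one methyl group, and as drawn the alkyne has the same substituent at both ends.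

Two bonds form: C1-C6 joins the carbon end of the sulfine to one alkyne carbon, and O5-C4 joins its oxygen end to the other. C1-S8 drops to a single bond, and C6-C4 drops to a double bond. The drawings fix which atoms are joined on each side; they give no sequence among these changes. At the saddle point, C1, S8, O5, C4 and C6 form a ring of five atoms.

The product `C[C:4]1=[C:6](C)[C@H:1](C)[S:8][O:5]1` holds a new five-membered ring of three carbons, one sulfur and one oxygen. Sulfur and oxygen stand next to each other in this ring, and both are drawn free of formal charge. C1 is a stereocentre bearing methyl, hydrogen, S8 and C6, while C4 and C6 each bear a methyl group on the new ring double bond.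

Counted from the separated molecules; in this class two molecules meet at the saddle point; all at B3LYP-D3(BJ)/def2-SVP in the gas phase, the geometries and harmonic frequencies too. Zero-point energy is what a molecule's vibrations keep at absolute zero; a barrier takes in its change from starting point to saddle point. In electronic energy 13.2 kcal/mol, with zero-point energy 14.7 kcal/mol: this reaction's correction comes to +1.5 kcal/mol. Four in five of 615 counted reactions of the class show a correction from +0.7 kcal/mol to +1.3 kcal/mol, median +1.0 kcal/mol. What to try on a further reaction of the class: add 1.0 kcal/mol, allow a margin of 0.3 kcal/mol; at least four cases in five stayed inside that. This reaction's own sum, 14.2 kcal/mol, misses the computed 14.7 kcal/mol by 0.5 kcal/mol: outside the margin.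

How often such an estimate holds was counted on some computed cases of the class; for further cases it may hold less often.

The def2-SVP basis is too small for the bonds of oxidised sulfur. This step's electronic barrier is better taken from ωB97M-V/def2-TZVP, which on the same geometries gives 23.1 kcal/mol.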